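Bonds to make, by label, in `FC(F)(F)[C:2]#[N+:9][O-:5].CCS(=O)(=O)[C:4]#[N:7]>>CCS(=O)(=O)[c:4]1[o:5][n:9][c:2](C(F)(F)F)[n:7]1`: C2-N7 and O5-C4. Bonds to break outright: none as drawn. C2-N9 is drawn triple in `[O-][N+]#CC(F)(F)F` and N7-C4 is drawn triple in `CCS(=O)(=O)C#N`, and both stand as double bonds in the ring of `CCS(=O)(=O)c1nc(C(F)(F)F)no1`. The step drawn here, read from left to right, is a 1,3-dipolar cycloaddition of a nitrile oxide to a nitrile.

Atom bookkeeping, for when I come back to this. In the nitrile oxide the chain runs C2, N9, O5: C2 carries the trifluoromethyl group, N9 has the formal plus charge and O5 the formal minus charge. In the nitrile, C4 carries the ethylsulfonyl group through sulfur, and N7 is the terminal atom. Each end of the three-atom chain gets a partner: C2 pairs with N7, O5 pairs with C4. Reading round the drawn product, the ring goes C2, N9, O5, C4, N7 and back to C2, five atoms in all, and the formal charges are gone. C2 starts with two neighbours and ends with three, and C4 does likewise. O5 and N7 each start with one neighbour and end with two. The trifluoromethyl group stays on C2 and the sulfonyl group stays on C4 in the drawing.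

Things to pin down: the height of the barrier, its place on the path, the order in which the two new bonds are made.

Ground rules for the numbers: unless something else is named, an energy here is an electronic energy at B3LYP-D3(BJ)/def2-SVP in the gas phase, and a barrier is counted from the complex of the two partners. For the bonds, the bond orders are of Wiberg's kind, in the IAO basis.

Now the path, eyes on C2-N7 and O5-C4: 25% into the stretch of the path in which the bonds change, the electronic energy at B3LYP-D3(BJ)/def2-SVP in the gas phase stands at 14.6 kcal/mol above the complex of the two partners; C2-N7 is 2.06 Å long (bond order 0.27), O5-C4 is 2.37 Å long (0.16).

Where does the transition state lie? The transition state comes at 28% of the stretch of the path in which the bonds change.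

How high is that top? The calculation gives a 14.7 kcal/mol barrier in electronic energy above the complex of the two partners at B3LYP-D3(BJ)/def2-SVP in the gas phase. Next to it stands a 17.3 kcal/mol barrier in electronic energy above the complex of the two partners at ωB97M-V/def2-TZVP//B3LYP-D3(BJ)/def2-SVP in the gas phase.

How far have the two forming bonds come there? The two forming bonds have made 21% of their change in bond order at the transition state, on average: by that measure (under 40% early, over 60% late) it is early; where it lies on the way, in per cent of the stretch, is another measure.

Do C2-N7 and O5-C4 change together or one after the other? Along the path C2-N7 changes before O5-C4. In numbers, C2-N7 reaches half of its change at 44% of the stretch of the path in which the bonds change, and O5-C4 reaches half of its change at 67% of that stretch. As for the profile, the path runs in one stage.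

Back to C2-N7 and O5-C4, past the top: 77% into the stretch of the path in which the bonds change, the electronic energy at B3LYP-D3(BJ)/def2-SVP in the gas phase stands at 19.1 kcal/mol below the complex of the two partners; C2-N7 is 1.43 Å long (bond order 1.10), O5-C4 is 1.81 Å long (0.70).

At 77% of that stretch the path is not yet at its end: the energy there lies 31.7 kcal/mol above the minimum at the product end of the path. For the whole step, the calculation has a reaction energy in electronic energy between the minima at the two ends of the path at B3LYP-D3(BJ)/def2-SVP in the gas phase that comes to -50.8 kcal/mol.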